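In `[CH:8]#[N+:4][CH2-:6].CC(C)OC[C:7]#[CH:9]>>CC(C)OC[C:7]1=[CH:9][CH2:6][N:4]=[CH:8]1`, which bonds have to be made and which broken?

The step drawn here, read from left to right, is a 1,3-dipolar cycloaddition of a nitrile ylide to an alkyne.

Two bonds form, C8-C7 and C6-C9, each joining a carbon of one reactant to a carbon of the other. No bonded pair of atoms comes apart outright. C7-C9 stands on both sides, as a triple bond in the alkyne and as a double bond in the product.

What are the two molecules on the left? The ylide is a chain of three heavy atoms: C8 carries one hydrogen and a triple bond to N4, N4 carries the formal positive charge, and C6 is a methylene end with the formal negative charge. The alkyne is terminal: C9 carries one hydrogen, and C7 carries a methylene group whose oxygen bears an isopropyl group.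

What stands on the right? One neutral molecule with a five-membered ring of four carbons and one nitrogen. Around that ring the atoms run C7, C9, C6, N4, C8 and back to C7. N4 has a double bond to C8 and a single bond to C6, and neither it nor C6 carries a formal charge. C7 is the one ring atom that bears a group other than hydrogen, the methylene group with its isopropyl ether oxygen.

Reaction energies are differences between the separate, relaxed molecules of the two sides; both levels are run on one set of geometries, from B3LYP-D3(BJ)/def2-SVP; the energies are electronic, in the gas phase. From M06-2X/def2-TZVP to ωB97M-V/def2-TZVP this step's reaction energy goes from -92.0 kcal/mol to -96.5 kcal/mol: a shift of -4.5 kcal/mol. Among the 296 steps counted for this class, the median shift is -4.8 kcal/mol, with eight of ten between -5.7 kcal/mol and -4.2 kcal/mol; this step is among those counted and lies inside that span. As to a further step of the class, the reaction energy at ωB97M-V/def2-TZVP is estimated as the one at M06-2X/def2-TZVP less 4.8 kcal/mol, usually to within 0.9 kcal/mol, as far as that span reaches from the median; what the margin covers is the shift's spread among the counted steps, not the error of either level. On this step: -92.0 kcal/mol less 4.8 kcal/mol gives -96.8 kcal/mol; the calculation at ωB97M-V/def2-TZVP has -96.5 kcal/mol; the two values lie 0.3 kcal/mol apart, inside the margin.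

How often such an estimate holds was counted on some computed cases of the class; for further cases it may hold less often.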